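`CC(=O)N(C)[C@@H:1]1[CH2:2][C@H:8]2[CH:3]=[CH:4][C@@H:7]1[CH:10]=[CH:5]2>>CC(=O)N(C)[CH:1]=[CH2:2].[cH:8]1[cH:3][cH:4][cH:7][cH:10][cH:5]1`

`N#CC[C@@H:1]1[CH2:2][C@H:8]2[CH:3]=[CH:4][C@@H:7]1[CH:10]=[CH:5]2>>N#CC[CH:1]=[CH2:2].[cH:8]1[cH:3][cH:4][cH:7][cH:10][cH:5]1`

The two reactions shown share their class: either one, taken from left to right as drawn, is a retro-Diels-Alder loss of an alkene from a bicyclooctadiene to an arene.

The acetyl(methyl)amino member and the cyanomethyl member share one bicyclooctadiene frame on the left-hand side and one arene on the right-hand side. In each left-hand molecule, the bridgehead carbons C7 and C8 are joined by three bridges: the saturated bridge C1-C2 and the two alkene bridges C3-C4 and C10-C5. The right-hand side of each reaction holds two separate molecules: an alkene built on C1 and C2, and an arene whose ring holds C8, C3, C4, C7, C10 and C5. C8-C2 and C7-C1 break. C1-C2 rises to a double bond. C8-C3, C8-C5, C4-C7 and C7-C10 gain double-bond character as bonds of the arene ring. C3-C4 and C10-C5, drawn double on the left-hand side, stand as arene ring bonds on the right-hand side. The one group that is changed sits on C1: in the acetyl(methyl)amino member it is attached through its nitrogen atom, in the cyanomethyl member through its methylene carbon. On the left-hand side, C1 is an atom of the breaking bond C7-C1. On the right-hand side, the group stands on the same C1, a doubly bonded carbon of the alkene, and the arene carries neither group.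

The four reaction energies are electronic energies, computed for the gas phase; structures are not part of the comparison: reactants and products are those optimised at B3LYP-D3(BJ)/def2-SVP for both levels; right-hand side less left-hand side, taken between the separate, relaxed molecules of the two sides: that is either member's reaction energy; lower means more negative or less positive, and a lower member is named only where the two differ by more than 1.0 kcal/mol. Taken at M06-2X/def2-TZVP, the reaction energy is -11.5 kcal/mol in the acetyl(methyl)amino member's case and -2.8 kcal/mol in the cyanomethyl member's; the acetyl(methyl)amino member's reaction energy is the lower of the two, by 8.7 kcal/mol. At ωB97M-V/def2-TZVP, -7.2 kcal/mol is computed as the reaction energy of the acetyl(methyl)amino member, 0.6 kcal/mol as that of the cyanomethyl member: a difference of 7.8 kcal/mol, and the acetyl(methyl)amino member lies lower. The cyanomethyl member's reaction energy less the acetyl(methyl)amino member's equals the energy of an exchange on paper, in which the cyanomethyl member's reaction runs forwards and the acetyl(methyl)amino member's backwards. As the level changes, the acetyl(methyl)amino member's reaction energy shifts by +4.3 kcal/mol, the cyanomethyl member's by +3.4 kcal/mol: the difference goes from +8.7 kcal/mol to +7.8 kcal/mol, a change of 0.9 kcal/mol. For 130 counted pairs from 110 reactions of the class, a reaction energy shifts by 3.3 kcal/mol in the median, a difference by 0.1 kcal/mol (sizes only); eight in ten differences change by 0.5 kcal/mol at most; of 66 pairs with a lower member at M06-2X/def2-TZVP, that member is still the lower at ωB97M-V/def2-TZVP in 62, the other one in none, and the call is too close in 4; the pairs counted for the class include this pair. If a further pair from the class is to be judged, carry the difference at M06-2X/def2-TZVP over unchanged; eight times out of ten the difference at ωB97M-V/def2-TZVP lies within 0.5 kcal/mol of that; in 62 of the 66 ranked pairs the lower member stays the same; a difference changes by 0.1 kcal/mol in the median, a reaction energy on its own shifts by 3.3 kcal/mol: at least twice as much; the 0.5 kcal/mol reflects how the differences scatter, not how accurate either level is. This pair: a change of 0.9 kcal/mol in the difference, outside the 0.5 kcal/mol that covers eight pairs in ten; and the acetyl(methyl)amino member keeps the lower reaction energy from M06-2X/def2-TZVP to ωB97M-V/def2-TZVP.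

How often such an estimate holds was counted on some computed cases of the class; for further cases it may hold less often.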